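Note to self, structures first: `c1(CN)c(ncc2ccccc21)C[N:5](C)[C@H]1CCCc2cccnc12.C[CH2:1][Br:9]>>C[N@@+:5](Cc1ncc2ccccc2c1CN)([C@H]1CCCc2cccnc21)[CH2:1]C.[Br-:9]`. N5 in the substrate is a tertiary amine nitrogen with three carbon groups on it: a methyl group, a methylene linked to a fused ring system that also bears an aminomethyl group, and a stereocentre that belongs to a second fused ring system. In the bromoethane, C1 is a methylene carrying a methyl group and Br9. In the product, N5 carries four carbon groups and a formal positive charge, the ethyl group being the new one, and Br9 is bromide with a formal negative charge.

The drawing shows a displacement of halide from an alkyl halide by a tertiary amine. N5-C1 forms and C1-Br9 breaks.

How high is the barrier at this one saddle point? And is that one number, or does it shift with the kind of energy and with the zero of the count?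

Bookkeeping before any number: barriers count from the isolated molecules, as gas-phase electronic energy, where nothing else is named. Both energies and geometries rest on a neural network potential, OrbMol v2. This step has a barrier of 35.3 kcal/mol above the separated molecules, in electronic energy. The barrier is that of a single initial conformer.

Now the kind of energy. Low modes after Grimme means that each vibration's entropy is placed between that of a harmonic oscillator and that of a free rotor, the softer the vibration the closer to the rotor, while zero-point energy and enthalpy stay harmonic. The barrier counted from the separate molecules climbs by 14.3 kcal/mol when free energy (298 K and 1 atm, Grimme's treatment of low modes) takes the place of electronic energy. The step then has a barrier of 49.6 kcal/mol above the separate molecules, in free energy.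

Next, the zero of the count. Two partners offer two zeros: the molecules apart, and the two held as one unit. Counting from the partners' complex instead of the isolated molecules adds 6.9 kcal/mol to the electronic barrier. Stated as a height, the saddle point stands at a barrier of 42.2 kcal/mol above the complex of both partners, in electronic energy. Its free-energy counterpart is a barrier of 43.4 kcal/mol above the complex of both partners, in free energy. The potential imitates ωB97M-V/def2-TZVPD.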